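Both reactants, `C[C:2]1=[CH:5][O:3][C@@H:1]1OC(C)(C)C` and `C[C:2]1=[CH:5][O:3][C@H:1]1Cl`, are four-membered rings of three carbons and one oxygen, with one double bond in the ring. In both, C2 carries a methyl group and C1 carries the group that varies: a tert-butoxy group in one member, a chloro group in the other. Nothing else differs between the two molecules, apart from the configuration drawn at C1, which does not affect the comparison. The labelled reaction of the tert-butoxy member is `CC(C)(C)O[C@@H:1]1[C:2](C)=[CH:5][O:3]1>>CC(C)(C)O/[CH:1]=[C:2](\C)[CH:5]=[O:3]`. The ring opens to a chain: O3-C1 breaks, C2-C1 rises to a double bond, C5-C2 drops to a single bond and O3-C5 rises to a double bond. The varied group stands on a reacting atom, at one end of the bond that breaks.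

What does the exchange of this one group do to the barrier? How does the transition state of each member look, and where does each step end? For the energies, barriers are counted from the reactant at its lowest located minimum; unless something else is named they are given in electronic energy, in the gas phase, at ωB97M-V/def2-TZVP//B3LYP-D3(BJ)/def2-SVP. In the calculation, going from the tert-butoxy member to the chloro member raises the barrier in electronic energy above the reactant at its lowest located minimum at ωB97M-V/def2-TZVP//B3LYP-D3(BJ)/def2-SVP in the gas phase by 10.2 kcal/mol, from 14.2 kcal/mol to 24.4 kcal/mol.

Attention turns to O3-C1, the bond on the varied carbon. How long is this bond at each saddle point? In the optimised structures, O3-C1 at the transition state of the chloro member, 1.94 Å, is shorter than that bond at the transition state of the tert-butoxy member, 1.98 Å. For the bond orders, bond orders are Wiberg bond orders in the IAO basis, at B3LYP-D3(BJ)/def2-SVP. How far has the breaking bond come on this measure? Here, O3-C1 stands at 52% of its change in bond order at the transition state of the tert-butoxy member, and O3-C1 stands at 47% of its change in bond order at the transition state of the chloro member. Where on the path do the two saddle points stand? Computed along the path, the transition state is central in both members.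

The step ends in the open chains `C/[C:2]([CH:5]=[O:3])=[CH:1]\OC(C)(C)C` and `C/[C:2]([CH:5]=[O:3])=[CH:1]\Cl`, each with a new carbonyl group at C5. For the end of the step, the calculation has a reaction energy for the tert-butoxy member of -27.3 kcal/mol in electronic energy between the separate, relaxed molecules of the two sides at ωB97M-V/def2-TZVP//B3LYP-D3(BJ)/def2-SVP in the gas phase. Beside it stands a reaction energy for the chloro member of -26.3 kcal/mol in electronic energy between the separate, relaxed molecules of the two sides at ωB97M-V/def2-TZVP//B3LYP-D3(BJ)/def2-SVP in the gas phase. For a second comparison of the two barriers, the barrier in electronic energy above the reactant at its lowest located minimum at B3LYP-D3(BJ)/def2-SVP in the gas phase for the tert-butoxy member, 11.3 kcal/mol, is lower than that for the chloro member, 20.2 kcal/mol.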